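Let us put the two partners side by side on the board, with nothing yet changed between them. On the left we have `O=[C:1]=[CH:3]Br`, where C1 is the central carbon that carries the oxygen and C3 is the end that carries bromine and one hydrogen. On the right we have `CCO[CH:4]=[CH2:2]`, where C4 bears the ethoxy group and C2 is the plain methylene end. At this end of the path the two molecules are held in a complex and share no bond.

Now we draw the product, `CCO[C@H:4]1[C@H:3](Br)[C:1](=O)[CH2:2]1`. It is a four-membered ring with a carbonyl group at C1, bromine on C3, the ethoxy group on C4 and the methylene C2 closing the circle. Reading one drawing against the other, two bonds form. C1-C2 is a new bond, and C3-C4 is a new bond. Inside each partner, C3-C1 drops to a single bond and C2-C4 drops to a single bond.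

That leaves us with the questions we want to carry along the path. Where in the stretch of bond changes does the transition state lie? How high is it? And do the two new bonds close as a pair, or does one of them go through its change while the other waits?

Before we read anything off, we fix our conventions. For the bonds, charges are IAO charges and bond orders are Wiberg bond orders in the IAO basis. For the energies, barriers are counted from the complex of the two partners; unless something else is named they are given in electronic energy, in the gas phase, at B3LYP-D3(BJ)/def2-SVP.

We walk in from the reactant end and stop at the top of the profile, with our eyes on the two gaps between the partners, the one at the carbonyl carbon and the one at the bromine-bearing carbon. The computed path tells us that at 28% of the stretch of the path in which the bonds change the electronic energy at B3LYP-D3(BJ)/def2-SVP in the gas phase is 11.4 kcal/mol above the complex of the two partners, with C3-C4 at 2.71 Å (bond order 0.13), C1-C2 at 1.83 Å (0.54). So that we know where this stop belongs, we note that the transition state lies at 28% of the stretch of the path in which the bonds change.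

The height of the saddle point comes out as an 11.4 kcal/mol barrier in electronic energy above the complex of the two partners at B3LYP-D3(BJ)/def2-SVP in the gas phase. A single-point energy on the same geometry gives a 14.6 kcal/mol barrier in electronic energy above the complex of the two partners at ωB97M-V/def2-TZVP//B3LYP-D3(BJ)/def2-SVP in the gas phase.

Next we move on toward the product side and look at the same two distances again, in particular at what separates C3 from C4 there. In the calculation, at 74% of the stretch of the path in which the bonds change the electronic energy at B3LYP-D3(BJ)/def2-SVP in the gas phase is 4.0 kcal/mol above the complex of the two partners, with C3-C4 at 2.13 Å (bond order 0.58), C1-C2 at 1.55 Å (0.89).

The question of sequence is still open on the board, and here we let the bond orders traced over the whole path speak: along the path C1-C2 changes before C3-C4.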